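Question: how high is the barrier for the cycloaddition of `C=CC(=C)Br` with `C=CC(=O)NC`, and what has to be named along with the number?

Read the structures as drawn. In the diene `Br[C:9]([CH:3]=[CH2:8])=[CH2:1]` the bromine sits on C9, an inner carbon, while C1 and C8 are the methylene ends. In `CNC(=O)[CH:7]=[CH2:2]` the methylamide carbonyl sits on C7, and C2 is a methylene end. C8-C2 forms and C1-C7 forms, C8-C3 drops to a single bond, C9-C1 drops to a single bond, C2-C7 drops to a single bond, and C3-C9 rises to a double bond. The product `CNC(=O)[C@@H]1CCC=C(Br)C1` is a six-membered ring that keeps the bromine on its double bond. The path treated is the exo one, with the amide carbonyl s-cis to the reacting C2-C7 double bond.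

The forecaster reasoned that bromine would leave the diene's reactivity almost untouched. It reasoned that nitrogen donation into the carbonyl should weaken the amide as an activator, so the barrier was expected to be that of an ordinary diene with a middling partner. The forecaster thought that trading two pi bonds for two sigma bonds in a new ring should release much energy.

A convention comes before any energy: unless something else is named, an energy here is an electronic energy at ωB97M-V/def2-TZVP on geometries from B3LYP-D3(BJ)/def2-SVP in the gas phase, and a barrier is counted from the separated molecules. For the saddle point the calculation gives a barrier of 16.6 kcal/mol in electronic energy above the separated molecules at ωB97M-V/def2-TZVP//B3LYP-D3(BJ)/def2-SVP in the gas phase. The blind forecast of 22.0 kcal/mol for the barrier in electronic energy above the separated molecules at ωB97M-V/def2-TZVP//B3LYP-D3(BJ)/def2-SVP in the gas phase was 5.4 kcal/mol too high. Across the whole step there is a -48.5 kcal/mol reaction energy in electronic energy between the separate, relaxed molecules of the two sides at ωB97M-V/def2-TZVP//B3LYP-D3(BJ)/def2-SVP in the gas phase. On that energy balance: the blind forecast of -41.0 kcal/mol for the reaction energy in electronic energy between the separate, relaxed molecules of the two sides at ωB97M-V/def2-TZVP//B3LYP-D3(BJ)/def2-SVP in the gas phase was 7.5 kcal/mol too high.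

Now the kind of energy. Zero-point energy is the vibrational energy that a molecule keeps even in its lowest vibrational state. With it the same saddle point shows a barrier of 18.4 kcal/mol in electronic energy with zero-point energy above the separated molecules at ωB97M-V/def2-TZVP//B3LYP-D3(BJ)/def2-SVP in the gas phase. The enthalpy version is a barrier of 17.7 kcal/mol in enthalpy above the separated molecules at ωB97M-V/def2-TZVP//B3LYP-D3(BJ)/def2-SVP in the gas phase. Next in line stands a barrier of 31.5 kcal/mol in free energy (harmonic, 1 atm) above the separated molecules at ωB97M-V/def2-TZVP//B3LYP-D3(BJ)/def2-SVP in the gas phase. A different handling of the low modes leads to a barrier of 32.3 kcal/mol in free energy (low modes after Grimme, 1 atm) above the separated molecules at ωB97M-V/def2-TZVP//B3LYP-D3(BJ)/def2-SVP in the gas phase. Changing the standard state as well leaves a barrier of 30.4 kcal/mol in free energy (low modes after Grimme, 1 M) above the separated molecules at ωB97M-V/def2-TZVP//B3LYP-D3(BJ)/def2-SVP in the gas phase.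

Finally the starting point of the count. The two partners can form a complex, and from there the optimised structures yield a barrier of 20.5 kcal/mol in electronic energy above the complex of the two partners at ωB97M-V/def2-TZVP//B3LYP-D3(BJ)/def2-SVP in the gas phase. The corresponding free-energy figure is a barrier of 23.3 kcal/mol in free energy (low modes after Grimme, 1 atm) above the complex of the two partners at ωB97M-V/def2-TZVP//B3LYP-D3(BJ)/def2-SVP in the gas phase.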